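Which bonds have to be made here, and between which atoms? Look at the reaction as drawn: `C=C/[CH:7]=[N+:8](/C)[O-:3].FC(F)(F)[C:9]#[N:2]>>C=C[C@@H:7]1[N:8](C)[O:3][C:9](C(F)(F)F)=[N:2]1`. As drawn, from left to right, this step is a 1,3-dipolar cycloaddition of a nitrone to a nitrile.

You can read the bonds straight off the two sides. Two new bonds form, C7-N2 and O3-C9. Nothing is drawn as breaking outright. What you see is that C7-N8 drops to a single bond, and that N2-C9, a triple bond on the left, drops to a double bond. N8-O3 is drawn as a single bond on both sides.

What are the two molecules? The one on the left is the nitrone. Its reacting atoms are the chain C7, N8, O3: C7 is doubly bonded to N8, N8 carries a formal positive charge and O3 a formal negative charge. The one on the right is the nitrile, with C9 triply bonded to N2.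

And what does this step bear at those atoms? C7 carries one hydrogen and a vinyl group, so a carbon-carbon double bond stands right next to it. N8 carries a methyl group. O3 carries no further group, and neither does N2, the terminal atom of the nitrile. C9 carries a trifluoromethyl group.

Which end meets which? The pairing as drawn puts O3 on C9, the carbon with the trifluoromethyl group, and joins C7, the carbon with the vinyl group, to N2.

Now go round the right-hand side. You find one ring of five atoms, running C7, N8, O3, C9, N2 and back to C7. The formal charges are gone: N8 is a neutral ring nitrogen that keeps its methyl group, and O3 is a ring oxygen between N8 and C9. The vinyl group is still on C7, with its double bond as drawn on the left, and C7 now has four different neighbours: hydrogen, the vinyl group, N8 and N2. C9 keeps its trifluoromethyl group.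

At the saddle point of this step, the reacting atoms form a ring of five atoms.

At B3LYP-D3(BJ)/def2-SVP in the gas phase: electronic energies, counted from the complex of the two partners; a bond's progress is the share made of its change in Wiberg bond order between the path's two ends. 14.9 kcal/mol up to the saddle point, -14.9 kcal/mol from end to end of the path. The saddle point has C7-N2 at 2.21 Å (bond order 0.31) and O3-C9 at 1.70 Å (bond order 0.55). 41%: so far, on the mean, the two forming bonds have come at the saddle point; over 57 steps of the class, computed alike, the median is 40%, and the middle eight tenths run from 36% to 42%: this step lies at the upper edge of that span, within a point of its end. Up to a reaction energy of -16.6 kcal/mol, their median, these steps make up the more downhill half, with saddle points at a median of 39%; the other half at 41%: in this class the bonds have come less far at the saddle points of the more downhill steps; this step is of the less downhill half. Three classes computed alike, in the order of their median reaction energies, each with that median and with the median of how far the bonds have come at its saddle points: 78 steps of the kind an oxidation of a sulfide or thiophene at sulfur by a peracid: -41.9 kcal/mol, 26%; this step's own class, 57 steps: -16.6 kcal/mol, 40%; 183 steps of the kind a 1,5-shift of an acyl group between the two oxygens of an enol ester of a 1,3-dicarbonyl compound: +0.3 kcal/mol, 50%. Eight of ten or more of the steps of this step's class keep within 4 points of its median; allow for as much on a next step of the class; less far the more downhill that next step is. At the more reliable ωB97M-V/def2-TZVP the median reaction energy for the oxidation of a sulfide or thiophene at sulfur by a peracid would be about -52 kcal/mol in place of -41.9 kcal/mol.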